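`CC[C:9]1=[CH:7][O:6][C:4]1(C)C`

Student: What happens to the oxygen ring in this molecule when it opens, and how high is the way across?

Tutor: Let us start with the bonds. O6-C4 has to break, and it is the one bond that breaks; no bond forms between atoms that were apart. Here is the reaction as drawn: `CC[C:9]1=[CH:7][O:6][C:4]1(C)C>>CC[C:9]([CH:7]=[O:6])=[C:4](C)C`.

Read the left side first. The reactant `CC[C:9]1=[CH:7][O:6][C:4]1(C)C` is a four-membered ring of one oxygen and three carbons. In it, O6 is joined to C7 and to C4. C7 carries one hydrogen and a double bond to C9, C9 carries an ethyl group, and C4 carries two methyl groups. A single bond between C4 and C9 completes the ring.

Now the right side. In `CC[C:9]([CH:7]=[O:6])=[C:4](C)C` the ring is gone: O6 is joined to C7 by a double bond, and C9 is joined to C4 by a double bond. Reading the two sides against each other, O6-C7 rises to a double bond, C9-C4 rises to a double bond, and C7-C9 drops to a single bond.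

The step drawn here, read from left to right, is a four-electron ring opening of a 2H-oxete.

The drawing names the atoms; heights and positions along the path come from the calculation. For all that comes, what follows is electronic energy at B3LYP-D3(BJ)/def2-SVP in the gas phase wherever nothing else is named, with each barrier counted from the minimum at the reactant end of the path. When we speak of how far a bond has changed, bond orders are Wiberg bond orders in the IAO basis and charges are IAO charges.

The bond to watch on the path is O6-C4, the bond that breaks. How far has it stretched close to the middle of the stretch in which the bonds change? 49% into the stretch of the path in which the bonds change, the electronic energy at B3LYP-D3(BJ)/def2-SVP in the gas phase stands at 25.8 kcal/mol above the minimum at the reactant end of the path; O6-C4 is 2.02 Å long (bond order 0.50).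

Where does the transition state lie? The transition state lies at 55% of the stretch of the path in which the bonds change.

How high is the barrier to it? The calculation gives a 26.1 kcal/mol barrier in electronic energy above the minimum at the reactant end of the path at B3LYP-D3(BJ)/def2-SVP in the gas phase, alongside a 29.6 kcal/mol barrier in electronic energy above the minimum at the reactant end of the path at ωB97M-V/def2-TZVP//B3LYP-D3(BJ)/def2-SVP in the gas phase.

How far has the bond change come at that transition state? Judged by how far the bond change has come at the transition state, 56% (under 40% early, over 60% late), the transition state is central; the per cent of the stretch says where it lies on the way, which is another measure.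

And at which point of the stretch does O6-C4 pass the middle of its own change? O6-C4 reaches half of its change at 51% of the stretch of the path in which the bonds change.

Seen as a whole, the path runs in one stage.

Now look again at O6-C4: 97% into the stretch of the path in which the bonds change, the electronic energy at B3LYP-D3(BJ)/def2-SVP in the gas phase stands at 16.4 kcal/mol above the minimum at the reactant end of the path; O6-C4 is 2.40 Å long (bond order 0.12). The point at 97% of that stretch is not the path's end: its energy stands 39.1 kcal/mol above the minimum at the product end of the path. The whole step comes with a reaction energy in electronic energy between the minima at the two ends of the path at B3LYP-D3(BJ)/def2-SVP in the gas phase that comes to -22.7 kcal/mol.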